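I begin with what the forecaster could see. It saw the structures and the bonds that change. It saw no number of the calculation. I write the step down as it saw it: `c1c(F)[c:1](N(c2cc(c(nn2)-c2ccc(cc2)OC)-c2ccc(cc2)OC)CCC)[cH:4][cH:7]c1F.[CH3:3]>>c1cc(ccc1-c1cc(nnc1-c1ccc(OC)cc1)N([C:1]1=C(C=C(F)[CH:7][C@@H:4]1[CH3:3])F)CCC)OC`.

As drawn, the step is an attack of a small carbon radical at a carbon of a six-membered aromatic ring.

I read the structures first. The ring under attack has six carbons and two fluorines. C1 bears a nitrogen, and that nitrogen also bears a propyl group and a second six-membered ring. That second ring holds two adjacent nitrogens and two methoxyphenyl groups. C4 is bonded to C1 and to C7, and it carries a hydrogen in the substrate. The methyl carbon is C3. The new bond is C4-C3. C1-C4 and C4-C7 each drop to a single bond in the product.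

Now I follow the forecaster. The forecaster reasoned that the ring would pay for its aromatic character and that a new carbon-carbon sigma bond would repay it. It concluded that the transition state should be early. The forecaster judged that the electronic barrier would resemble that for addition to a simple benzene ring. The forecaster reasoned that the unpaired electron would spread onto C1 and that the amino nitrogen could offer some stabilization there. It expected conjugation with the second ring and twisting to limit that help. The forecaster thought the two fluorines would act mainly through a mild inductive effect. Joining two species into one should cost translational and rotational entropy, and that loss should add to the free energy. The forecaster reasoned that an early transition state would leave the forming C4-C3 bond long.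

I turn to the calculation. One note comes before any energy: counting starts at the isolated molecules, in gas-phase free energy (298 K and 1 atm, Grimme's treatment of low modes).

The origin of both geometries and energies is the neural network potential OrbMol v2.

How high is the climb? The calculation arrives at a barrier that comes to 21.3 kcal/mol. The blind forecast of 15.5 kcal/mol for the barrier lies 5.8 kcal/mol under the calculated value. The path was traced from a single initial conformer.

Next I take the ring bonds. The reactant has C4-C7 of length 1.39 Å at the start of the path and C1-C4 at 1.39 Å at the path's reactant end. The transition state has C4-C7 at 1.42 Å at the saddle and C1-C4 at 1.42 Å at the saddle point. The product has a C4-C7 separation of 1.50 Å in the path's last minimum and C1-C4 at 1.50 Å at the path's end.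

I move on to the new bond. The product carries C4-C3 of length 1.54 Å at the end of the path. The transition state shows C4-C3 measuring 2.17 Å at the saddle. The guess of 2.28 Å for C4-C3 is 0.11 Å longer than the calculated value. The potential aims to copy ωB97M-V in def2-TZVPD. A correction fitted to DFT on similar steps raised the energy of the separated reactants by four tenths of a kcal/mol.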